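How high is the barrier of this step, and how much does the number depend on the level of theory?

Let us begin with the ring of atoms in which the bonds change, and with the reaction as drawn: `CC[C:7]#[N+:3][N-:9]C.C[N:6]=[CH2:1]>>CC[C:7]1=[N:3][N:9](C)[CH2:1][N:6]1C`. At the saddle point the reacting atoms form a ring of five atoms: C7, N3 and N9 from the molecule on the left, N6 and C1 from its partner. As drawn, from left to right, this step is a 1,3-dipolar cycloaddition of a nitrile imine to an imine.

Now read the structures slowly. The left-hand molecule carries an ethyl group on C7, a triple bond from C7 to N3, a positive formal charge on N3, a negative formal charge on N9, and a methyl group on N9. Its partner has a methyl group on N6 and a double bond from N6 to C1, and C1 is a methylene end. On the right of the arrow both formal charges are gone. C7-N6 is a new bond, and N9-C1 is a new bond. C7-N3 is drawn double there, and N6-C1 drops to a single bond.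

The saddle point and the minima on both sides were optimised at B3LYP-D3(BJ)/def2-SVP. Each other level here is a single point on those geometries. Two questions stay open. How high is the barrier at each level? And by how much does each other level differ from the geometry's own?

What follows is electronic energy at B3LYP-D3(BJ)/def2-SVP in the gas phase wherever nothing else is named, with each barrier counted from the separated molecules. The calculation gives a barrier in electronic energy above the separated molecules at B3LYP-D3(BJ)/def2-SVP in the gas phase that comes to 2.4 kcal/mol. The next single point brings a barrier in electronic energy above the separated molecules at B3LYP-D3(BJ)/def2-TZVP//B3LYP-D3(BJ)/def2-SVP in the gas phase that comes to 5.3 kcal/mol. The remaining single point brings a barrier in electronic energy above the separated molecules at M06-2X/def2-TZVP//B3LYP-D3(BJ)/def2-SVP in the gas phase that comes to 7.3 kcal/mol.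

What about the two ends of the step, the separated molecules and the closed ring? The starting level assigns a reaction energy in electronic energy between the separate, relaxed molecules of the two sides at B3LYP-D3(BJ)/def2-SVP in the gas phase that comes to -63.6 kcal/mol. Next comes a reaction energy in electronic energy between the separate, relaxed molecules of the two sides at B3LYP-D3(BJ)/def2-TZVP//B3LYP-D3(BJ)/def2-SVP in the gas phase that comes to -56.6 kcal/mol. The remaining entry is a reaction energy in electronic energy between the separate, relaxed molecules of the two sides at M06-2X/def2-TZVP//B3LYP-D3(BJ)/def2-SVP in the gas phase that comes to -65.4 kcal/mol.

Now return to the barrier and set each single point against the geometry's own level, in the same order. In electronic energy in the gas phase, the change from B3LYP-D3(BJ)/def2-SVP to B3LYP-D3(BJ)/def2-TZVP//B3LYP-D3(BJ)/def2-SVP raises the barrier, counted from the separated molecules, by 2.9 kcal/mol. For the remaining level, in electronic energy in the gas phase, the change from B3LYP-D3(BJ)/def2-SVP to M06-2X/def2-TZVP//B3LYP-D3(BJ)/def2-SVP raises the barrier, counted from the separated molecules, by 4.9 kcal/mol.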